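`O[CH:8]=[O:2].C[CH:1]1C[C:5]1(C)[NH2:9]`

Which bonds have to be made and broken among C8, O2, C1, C5, N9 and H9 in `O[CH:8]=[O:2].C[CH:1]1C[C:5]1(C)[NH2:9]>>[H]/[N:9]=[C:5](/C)C[CH:1](C)[CH:8](O)[OH:2]`? The steps of one class all share one pattern of changing bonds between the same elements; in this step a carbon-carbon bond forms, a hydrogen-oxygen bond forms, a carbon-carbon bond breaks, a hydrogen-nitrogen bond breaks, a carbon-nitrogen single bond becomes a double bond and a carbon-oxygen double bond becomes a single bond; the members are steps that start from two molecules, taken from a public data set and computed anew. In the steps of one class the same bonds change and the same ones share an atom; the members have at most 10 non-hydrogen atoms.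

Now put atom labels on those changes, starting with the two molecules. What are they? One is formic acid: C8 carries one hydrogen, a hydroxyl group and the doubly bonded O2. The other is a cyclopropane, a ring of three carbons made up of C1, C5 and one unlabelled methylene carbon. C1 bears a methyl group and a hydrogen. C5 bears a methyl group and the amino nitrogen N9, and H9 is one of the two hydrogens on N9. Which bonds change? C8-C1 forms and O2-H9 forms. C1-C5 breaks and N9-H9 breaks. C5-N9 rises to a double bond and C8-O2 drops to a single bond. What do the reacting atoms make at the saddle point? They form a ring of six atoms: C8, C1, C5, N9, H9 and O2. And the product? The three-membered ring is gone, C5 is now an imine carbon and N9 bears one hydrogen. C8 bears two hydroxyl groups and the new bond to C1.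

Counted from the separated molecules: electronic energies, gas phase, geometries from B3LYP-D3(BJ)/def2-SVP throughout. This step's barrier is 34.5 kcal/mol at B3LYP-D3(BJ)/def2-SVP and 42.9 kcal/mol at ωB97M-V/def2-TZVP: it moves by +8.4 kcal/mol. Eight of ten of the 98 steps of its class computed alike show a move between +8.2 kcal/mol and +12.1 kcal/mol, with a median of +10.1 kcal/mol: this step lies inside that span. To estimate the barrier at ωB97M-V/def2-TZVP of a next step computed alike, take its barrier at B3LYP-D3(BJ)/def2-SVP, add the median of the class and keep 2.0 kcal/mol as allowance; eight of ten or more of the counted steps lay inside. If nothing is added, this step's barrier at B3LYP-D3(BJ)/def2-SVP is 8.4 kcal/mol off the one at ωB97M-V/def2-TZVP; the class's median added gives a sum of 44.6 kcal/mol, 1.7 kcal/mol away: within the allowance. This step is itself among the 98 steps counted.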